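The bonds to make in `CCC/[C:7](C)=[S+:5]/[O-:6].C1CC1[C:2]#[CH:9]>>CCC[C@@:7]1(C)[S:5][O:6][C:2](C2CC2)=[CH:9]1` are C7-C9 and O6-C2. As drawn, from left to right, this step is a 1,3-dipolar cycloaddition of a sulfine (a thiocarbonyl oxide) to an alkyne. This sulfine has two forms, and this step starts from the one with the larger group on carbon across from the oxygen; its barrier and reaction energy count from that form alone. The sulfine has a chain of three atoms: C7 is double-bonded to S5, and S5 is single-bonded to O6. S5 carries a formal plus charge and O6 a formal minus charge. C7 bears a methyl group and a propyl group, and it has no hydrogen. The alkyne is terminal: C9 carries the hydrogen, and C2 carries a cyclopropyl group. The new bonds join the carbon end of the sulfine to the hydrogen-bearing alkyne carbon, and its oxygen end to the alkyne carbon with the cyclopropyl group. In the product, C7-S5 drops to a single bond, and C9-C2, a triple bond in the alkyne, is a double bond. S5 and O6 carry no formal charge there. The product has a five-membered ring of C7, S5, O6, C2 and C9. Its C7 holds four different partners, methyl, propyl, S5 and C9, and is drawn with one defined configuration. The level is B3LYP-D3(BJ)/def2-SVP throughout, and the kind of energy is electronic; as its zero a barrier has the separated molecules; the geometries are those optimised in the gas phase, and a solvent model enters by single-point energies on them. For this step the calculation gives a barrier of 14.2 kcal/mol in the gas phase and of 16.8 kcal/mol in a conductor-like polarizable continuum model of acetonitrile; that makes a shift of +2.6 kcal/mol. Across the 695 steps counted in this class, the same change of medium shifts the barrier by +3.1 kcal/mol in the median, and by +1.5 kcal/mol to +4.2 kcal/mol in eight of ten; this step is one of the counted; it lies within that span. For a further step that belongs to this class, the barrier in the gas phase plus 3.1 kcal/mol serves as the estimate of the one in the conductor-like model of acetonitrile; that estimate has a margin of 1.6 kcal/mol (so far does the span reach from its median); the margin takes up the spread of the shift: how near a continuum model comes to a real solvent is another matter; at 1.6 kcal/mol the margin is over half of the median's 3.1 kcal/mol: the rule says which way the barrier shifts rather than how far. For the step at hand, 14.2 kcal/mol plus 3.1 kcal/mol gives 17.3 kcal/mol; in the conductor-like model of acetonitrile the calculation finds 16.8 kcal/mol, and that leaves 0.5 kcal/mol, inside the margin; without the 3.1 kcal/mol of the rule the gap is 2.6 kcal/mol. Oxidised sulfur needs a larger basis than def2-SVP. On the same geometries the more reliable ωB97M-V/def2-TZVP gives this step a gas-phase barrier of 23.5 kcal/mol.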